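As drawn in `N#Cc1ccc([N:1]2[CH2:4][C:9]2(C#N)C#N)cc1>>N#Cc1ccc([N+:1](=[CH2:4])[C-:9](C#N)C#N)cc1`, each of the three reacting atoms bears a different set of groups. N1 carries an aryl group, a benzene ring with a cyano group at the para position. C9 carries two cyano groups and no hydrogen. C4 is a methylene carbon, with two hydrogens and no other substituent. The reactant is a neutral molecule built around a three-membered ring of N1, C4 and C9, in which nitrogen is the single heteroatom and each ring atom is bonded to the other two. N1 has three bonds in the reactant, two within the ring and one to the aryl group, and carries no formal charge. The reaction takes place at the ring bond that joins the two carbons, the link between the methylene carbon and the carbon with the two cyano groups: C9-C4 breaks and the three-membered ring opens. In the same step N1-C4 rises to a double bond. The product is neutral overall and carries two formal charges, positive on N1 and negative on C9.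

49 reactions that we have computed ourselves make up a card (the numbers of one class's reactions, counted together) of this reaction's class: each is, as drawn, a ring opening of an aziridine to an azomethine ylide; they all start from an aziridine-2,2-dicarbonitrile with an aryl or hetaryl group on nitrogen. Measured from the minimum at the reactant end of the path, every barrier here is an electronic energy at ωB97M-V/def2-TZVP//B3LYP-D3(BJ)/def2-SVP in the gas phase. With 32.6 kcal/mol as their median, eight of ten of the card's barriers fall between 32.1 kcal/mol and 33.5 kcal/mol. On its own members, one left out at a time, the card's estimate errs by 0.6 kcal/mol on the mean and stays within two kcal/mol for 98% of them. The estimate for this reaction is 32.6 kcal/mol: the median of the members beside it. Calculated, this reaction's barrier is 33.4 kcal/mol. Among the card's barriers this one lies at the upper edge of the span that holds eight of ten, within 0.1 kcal/mol of that end. The estimate came out 0.8 kcal/mol too low, a miss larger than the card's mean error of 0.6 kcal/mol. At the saddle point, C9-C4: between 2.00 Å and 2.02 Å in eight of ten of the card's reactions, 2.01 Å by the card's estimate, 2.02 Å in the calculation.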